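`[CH2:3]=[S+:8][O-:9].C[C:6](C)=[CH:4]C(F)(F)F>>C[C:6]1(C)[CH2:3][S:8][O:9][C@@H:4]1C(F)(F)F`

`[CH2:3]=[S+:8][O-:9].C[C:6](C)=[CH:4]C(F)F>>C[C:6]1(C)[CH2:3][S:8][O:9][C@@H:4]1C(F)F`

The two reactions shown share their class: either one, taken from left to right as drawn, is a 1,3-dipolar cycloaddition of a sulfine (a thiocarbonyl oxide) to an alkene.

The trifluoromethyl member and the difluoromethyl member share one left-hand molecule, the sulfine, in which the methylene carbon C3 is doubly bonded to S8 and S8 carries O9; the drawing puts a positive formal charge on S8 and a negative one on O9. Each member's alkene has a double bond between C4 and C6, and C6 bears two methyl groups. The right-hand side of each member is one neutral molecule, a five-membered ring running C3, S8, O9, C4, C6 and back to C3. Two new bonds stand in that ring: C3-C6 forms between the methylene carbon and the alkene carbon with the methyl groups, and O9-C4 forms between the oxygen and the other alkene carbon. C3-S8 drops to a single bond, C6-C4 drops to a single bond, and the formal charges on S8 and O9 are gone. The one group that is changed stands on C4: trifluoromethyl in the trifluoromethyl member, and difluoromethyl, with a hydrogen in place of one fluorine, in the difluoromethyl member. On both sides of each reaction this group sits directly on C4, an atom whose bonds change.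

A reaction energy is, for both members, the difference between the separate, relaxed molecules of the two sides, left-hand side subtracted from right-hand side; the four numbers rest on the structures optimised in the gas phase; reaction energies are ranked with their signs, the more negative being the lower, and not ranked at 1.0 kcal/mol or less apart; what is compared throughout is the electronic reaction energy at B3LYP-D3(BJ)/def2-SVP.

Taken in the gas phase, the reaction energy is -43.3 kcal/mol in the trifluoromethyl member's case and -45.7 kcal/mol in the difluoromethyl member's; the difluoromethyl member's reaction energy is the lower of the two, by 2.4 kcal/mol.

In a conductor-like polarizable continuum model of acetonitrile, -40.3 kcal/mol is computed as the reaction energy of the trifluoromethyl member, -41.9 kcal/mol as that of the difluoromethyl member: the difluoromethyl member is lower in reaction energy by 1.6 kcal/mol.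

The difference, the difluoromethyl member's reaction energy less the trifluoromethyl member's, is itself a reaction energy: that of a formal exchange, the difluoromethyl member's reaction run forwards and the trifluoromethyl member's run backwards.

Between the gas phase and the conductor-like model of acetonitrile the shifts in reaction energy are +3.0 kcal/mol for the trifluoromethyl member, +3.8 kcal/mol for the difluoromethyl member; the difference was -2.4 kcal/mol and becomes -1.6 kcal/mol: a change of 0.8 kcal/mol.

For this class the count runs over 480 pairs, which draw on 376 reactions: the median shift of a reaction energy is 3.4 kcal/mol in size, the median change of a difference 0.6 kcal/mol; eight in ten differences change by 1.1 kcal/mol or less; a lower member can be named in the gas phase in 374 pairs: in the conductor-like model of acetonitrile the same member is lower in 338, the other in none, and the call is too close in 36; this pair is part of that count.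

On a further pair from this class, no correction is applied: the difference in the gas phase is taken over in the conductor-like model of acetonitrile, and eight times out of ten that misses by 1.1 kcal/mol or less; of the 374 ranked pairs the ranking survives in 338; the 0.6 kcal/mol of a difference compares with 3.4 kcal/mol for a reaction energy on its own: at least double; the 1.1 kcal/mol reflects how the differences scatter, not how accurate the continuum model is.

This pair's own difference changes by 0.8 kcal/mol between the two settings, within the rule's 1.1 kcal/mol; in the gas phase as in the conductor-like model of acetonitrile, the lower reaction energy belongs to the difluoromethyl member.

How often such an estimate holds was counted on some computed cases of the class; for further cases it may hold less often.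

The def2-SVP basis is too small for the bonds of oxidised sulfur. With the geometries unchanged, a better level, ωB97M-V/def2-TZVP, gives gas-phase reaction energies of -33.4 kcal/mol for the trifluoromethyl member and -35.6 kcal/mol for the difluoromethyl member.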